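`CC(C)/[CH:9]=[S+:2]/[O-:8].C/[CH:7]=[CH:3]/c1ccco1`

The bonds to be made are C9-C3 and O8-C7, and none is broken outright, in the reaction as drawn: `CC(C)/[CH:9]=[S+:2]/[O-:8].C/[CH:7]=[CH:3]/c1ccco1>>CC(C)[C@@H:9]1[S:2][O:8][C@H:7](C)[C@H:3]1c1ccco1`.

The step drawn here, read from left to right, is a 1,3-dipolar cycloaddition of a sulfine (a thiocarbonyl oxide) to an alkene.

This sulfine has two forms, and this step starts from the one with the larger group on carbon across from the oxygen; its barrier and reaction energy count from that form alone.

What is the sulfine as drawn? It is a chain of three atoms: C9, S2 and O8. C9 carries one hydrogen and an isopropyl group and is doubly bonded to S2. S2 bears the formal positive charge, and O8, singly bonded to S2, bears the formal negative charge.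

What is its partner? It is an alkene with the double bond C3-C7. C7 carries one hydrogen and a methyl group. C3 carries one hydrogen and a furan ring, joined through the ring carbon next to the furan oxygen. The methyl group and the furan ring stand on opposite sides of the double bond.

Which end meets which? C9 meets the carbon with the furan ring, and O8 meets the carbon with the methyl group.

What becomes of the double bonds? C9-S2 drops to a single bond, and C3-C7 drops to a single bond.

What is new in the product? A five-membered ring of S2, O8, C7, C3 and C9 has appeared. S2 now bears two single bonds, to C9 and O8, and neither S2 nor O8 carries a formal charge.

The two barriers are taken from the separated molecules; one level serves throughout, B3LYP-D3(BJ)/def2-SVP, for geometries and harmonic frequencies too; free energies are for ideal gases at 1 atm each, 298.15 K; in this class two molecules meet at the saddle point. The path computed for this step runs through the endo saddle point, though the exo one is lower in energy. Endo and exo go by the alkene's methyl group here, and not by its aryl group. Three terms lead from the electronic barrier to the free energy of activation: zero-point energy, thermal enthalpy, and minus the temperature times the entropy, each as a change. In free energy the barrier of this step reads 22.3 kcal/mol, in electronic energy 7.8 kcal/mol: they differ by the correction, +14.5 kcal/mol. The entropy term alone comes to +13.8 kcal/mol: at the saddle point two molecules move as one unit, and free motion has turned into vibration. 491 steps counted for the class: a median correction of +14.9 kcal/mol, four in five between +14.0 kcal/mol and +15.8 kcal/mol; this step's correction lies inside that range. For a further step of the class: its electronic barrier plus 14.9 kcal/mol, margin 0.9 kcal/mol: enough in at least four of five counted steps. Here: 22.7 kcal/mol by the sum, 22.3 kcal/mol by the calculation: 0.4 kcal/mol apart, inside the margin. The def2-SVP basis is too small for the bonds of oxidised sulfur. With the geometries unchanged, a better level, ωB97M-V/def2-TZVP, gives this step an electronic barrier of 18.8 kcal/mol.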